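`C[N+:1](C)([CH2:6][CH3:2])[O-:8]`

The nitrogen N1 of the reactant carries a formal positive charge and the oxygen O8 bonded to it a formal negative charge. N1 also bears two methyl groups and an ethyl group, attached through its methylene carbon C6; the methyl carbon C2 of that ethyl group carries the hydrogen H2. The step as drawn is `C[N+:1](C)([CH2:6][CH3:2])[O-:8]>>[CH2:2]=[CH2:6].C[N:1](C)[OH:8]`. As drawn, from left to right, this step is a Cope elimination.

The reactant `[CH3:2][CH2:6][N+:1](C)(C)[O-:8]` is a single molecule, a tertiary amine oxide. The product side holds two molecules: ethene, `[CH2:2]=[CH2:6]`, which contains C2 and C6, and dimethylhydroxylamine, `C[N:1](C)[OH:8]`, which contains N1 and O8. One bond is new, H2-O8. Two bonds are gone, H2-C2 and C6-N1. C2-C6 rises to a double bond. On the product side, N1 is a neutral amine nitrogen and O8 is a neutral hydroxyl oxygen, and the formal charges of the reactant are gone.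

The class is one in which one molecule becomes two; everything here is at B3LYP-D3(BJ)/def2-SVP in the gas phase, the geometries and harmonic frequencies too; both reaction energies are differences between the separate, relaxed molecules of the two sides, product side less reactant side; free energies are for ideal gases at 298.15 K, each species at 1 atm. The correction of this step is -15.3 kcal/mol: its reaction energy is 9.3 kcal/mol in electronic energy and -6.0 kcal/mol in free energy. One molecule ends as two, so vibration has turned into free motion: the entropy term alone comes to -12.4 kcal/mol; zero-point energy and thermal enthalpy make up the other -2.9 kcal/mol of the correction. For the 8,144 computed steps of whatever class in which one molecule becomes two, the largest with 24 non-hydrogen atoms, the median correction is -15.1 kcal/mol, four in five from -17.1 kcal/mol to -13.3 kcal/mol; a step of an unknown class can go by this: take 15.1 kcal/mol off its electronic reaction energy, give or take 2.0 kcal/mol. The margin is too narrow for some kinds of splitting, though, which take off about 18 kcal/mol. Counting this class alone, 66 steps give a median correction of -17.1 kcal/mol, four in five between -18.4 kcal/mol and -16.2 kcal/mol; this step's own correction lies over that range. To estimate the reaction energy in free energy of a further step of this class, take 17.1 kcal/mol off its electronic reaction energy and allow 1.3 kcal/mol, as far as that range reaches from the median; neither margin says how accurate a reaction energy is at this level: each measures the spread of the correction. On this step, by the count of molecules alone, 9.3 kcal/mol less 15.1 kcal/mol gives -5.8 kcal/mol, 0.2 kcal/mol from the computed -6.0 kcal/mol: inside the count's margin of 2.0 kcal/mol. The class's rule yields 9.3 kcal/mol less 17.1 kcal/mol, that is -7.8 kcal/mol, and leaves 1.8 kcal/mol to the computed -6.0 kcal/mol: outside the class's margin of 1.3 kcal/mol; of the two the rule by the count of molecules lands nearer.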